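Start with what you can read off the drawing. Here is the step: `Cl/[C:3](=[CH:5]\CCCC[CH:7]=[CH2:8])[CH:4]=[CH2:6]>>Cl[C:3]1=[CH:4][CH2:6][CH2:8][C@@H:7]2CCCC[C@@H:5]21`. What sits on the reacting carbons? C3 carries the chlorine and stands between C5 and C4. C5 carries a chain of four methylene groups that ends at C7, and C7 is double-bonded to the terminal methylene C8. C4 is double-bonded to the terminal methylene C6.

As drawn, from left to right, this step is an intramolecular Diels-Alder reaction.

Which bonds change? C5-C7 and C6-C8 form. C3-C4 rises to a double bond, C5-C3 drops to a single bond, C4-C6 drops to a single bond and C7-C8 drops to a single bond. The product as drawn holds two six-membered rings that share one bond. At the saddle point the ring fusion is cis.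

What would you expect before any calculation? From the structures one would expect the chlorine on C3 to be neither a strong withdrawer nor a strong donor. The forecaster reasoned that the barrier should then resemble that of a plain diene adding to a plain terminal alkene. The forecaster reasoned that the tether would hold diene and alkene close, but that part of the barrier would go into folding the chain and turning the diene. The forecaster concluded that the barrier should lie somewhat above that of the simplest intermolecular case. The forecaster argued that swapping two pi bonds for two new single bonds while building two six-membered rings should be strongly downhill.

Now to the calculation. The setting, unless another is named: electronic energy, ωB97M-V/def2-TZVP//B3LYP-D3(BJ)/def2-SVP, the gas phase, with a barrier measured from the reactant at its lowest located minimum. The saddle point stands at a barrier of 26.8 kcal/mol above the reactant at its lowest located minimum, in electronic energy at ωB97M-V/def2-TZVP//B3LYP-D3(BJ)/def2-SVP in the gas phase. The blind forecast of 28.0 kcal/mol for the barrier in electronic energy above the reactant at its lowest located minimum at ωB97M-V/def2-TZVP//B3LYP-D3(BJ)/def2-SVP in the gas phase lies 1.2 kcal/mol over the calculated value and counts as a hit.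

Is that number the barrier? It is one of several, so keep the saddle point and change the kind of energy. With zero-point energy you have a barrier of 27.8 kcal/mol above the reactant at its lowest located minimum, in electronic energy with zero-point energy at ωB97M-V/def2-TZVP//B3LYP-D3(BJ)/def2-SVP in the gas phase. Enthalpy gives a barrier of 26.3 kcal/mol above the reactant at its lowest located minimum, in enthalpy at ωB97M-V/def2-TZVP//B3LYP-D3(BJ)/def2-SVP in the gas phase.

The free energy of activation is the difference in free energy between the saddle point and the reactant.

Here the calculation arrives at a barrier of 31.5 kcal/mol above the reactant at its lowest located minimum, in free energy (harmonic, 1 atm) at ωB97M-V/def2-TZVP//B3LYP-D3(BJ)/def2-SVP in the gas phase. Treating the low modes differently gives a barrier of 30.0 kcal/mol above the reactant at its lowest located minimum, in free energy (low modes after Grimme, 1 atm) at ωB97M-V/def2-TZVP//B3LYP-D3(BJ)/def2-SVP in the gas phase. The other standard state gives a barrier of 31.5 kcal/mol above the reactant at its lowest located minimum, in free energy (harmonic, 1 M) at ωB97M-V/def2-TZVP//B3LYP-D3(BJ)/def2-SVP in the gas phase.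

What if you keep the geometries and change the method? On the geometries optimised at B3LYP-D3(BJ)/def2-SVP, the saddle point's and those of the minima on both sides, the barrier in electronic energy above the reactant at its lowest located minimum in the gas phase comes to 20.9 kcal/mol at B3LYP-D3(BJ)/def2-SVP, 27.8 kcal/mol at B3LYP/6-31G(d), 21.6 kcal/mol at PBE0-D3(BJ)/def2-TZVP, 26.6 kcal/mol at ωB97X-D/6-311+G(d,p) and 26.8 kcal/mol at ωB97M-V/def2-TZVP.

And a continuum around the molecule? Going from the gas phase to the SMD (solvation model based on density) continuum model of acetonitrile at B3LYP-D3(BJ)/def2-SVP, in electronic energy, moves the barrier, counted from the reactant at its lowest located minimum, by 0.1 kcal/mol: the two values count as about the same. Going from the gas phase to the SMD (solvation model based on density) continuum model of toluene at B3LYP-D3(BJ)/def2-SVP, in electronic energy, moves the barrier, counted from the reactant at its lowest located minimum, by 0.0 kcal/mol: the two values count as about the same.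

Where does the step lead? This step has a reaction energy that comes to -44.0 kcal/mol between the minima at the two ends of the path, in electronic energy at ωB97M-V/def2-TZVP//B3LYP-D3(BJ)/def2-SVP in the gas phase. The blind forecast of -38.0 kcal/mol for the reaction energy in electronic energy between the reactant and the product, each at its lowest located minimum at ωB97M-V/def2-TZVP//B3LYP-D3(BJ)/def2-SVP in the gas phase lies 6.1 kcal/mol over the calculated value.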